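The bonds to be made and broken in `C[SiH:8](C)[CH2:7]/[CH:3]=[CH:2]/Oc1ccccc1>>C[SiH:8](C)[C@H:2](Oc1ccccc1)[CH:3]=[CH2:7]` are these: Si8-C2 forms and Si8-C7 breaks. Both bonds belong to one silicon atom, which carries two methyl groups and one hydrogen on each side of the arrow. In the reactant, Si8 is attached to the methylene carbon C7, and C7 is attached to C3. C3 is joined by a double bond to C2, and C2 bears the phenoxy oxygen and one hydrogen. C7 and the phenoxy oxygen stand trans across that double bond as drawn. Read along the chain, Si8 starts on one end of the three-carbon unit C7, C3, C2 and ends on the other end. The middle carbon C3 keeps its one hydrogen and stays bonded to both neighbours. The double bond changes position: C7-C3 rises to a double bond and C3-C2 drops to a single bond. All four changes belong to the same step. In the product, C7 is a terminal methylene carrying its two hydrogens, and with C3 it makes up a vinyl group. That vinyl group hangs on C2, which is bonded to Si8, the phenoxy oxygen, C3 and a hydrogen. These four different groups make C2 a stereocentre, drawn with one defined configuration. The carbon-oxygen bond at C2 stays in place, and the phenyl ring passes through the step unchanged. Reactant and product are isomers: the atoms are the same, and only their connections differ.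

No structure was relaxed in a solvent: each number there rests on single points at the gas-phase geometries and is set against the gas phase; energies are electronic, at B3LYP-D3(BJ)/def2-SVP, the barrier counted from the minimum at the reactant end of the path; 0.5 kcal/mol or less counts as about the same. The calculation finds for this step a barrier of 53.1 kcal/mol in the gas phase. For acetonitrile, the conductor-like model lowers the barrier by 0.8 kcal/mol; SMD lowers it by 0.9 kcal/mol. For toluene, the conductor-like model lowers the barrier by 0.4 kcal/mol; SMD lowers it by 0.1 kcal/mol: both count as about the same as in the gas phase. In the conductor-like model the barrier comes out about the same in acetonitrile and in toluene: 0.4 kcal/mol apart. By charge is meant the IAO charge. The labelled atoms are Si8 and the three chain carbons C7, C3 and C2, at which Si8-C2 forms, Si8-C7 breaks, C7-C3 rises to a double bond and C3-C2 drops to a single bond. Signs aside, the labelled atoms bear 0.11 e more charge at the transition state than at the reactant end of the path. Of every 100 steps computed alike whose labelled atoms bear over 0.10 e more charge, signs aside, at the transition state, acetonitrile in the conductor-like model lowers the barrier in 62, leaves it about the same in 21 and raises it in 17: this step is one of the 62 with the lower barrier; in SMD acetonitrile lowers this step's barrier.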